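Notes for later, reading the drawing and starting with what sits at the reacting atoms. In `O=[N+]([O-])c1cccc([C:3]([CH:2]=[C:8]=[O:4])=[O:6])c1`, C3 carries an aryl ring with a nitro group meta to the chain, and O6 sits on C3 as a ketone oxygen. Next to C3 stands C2, which bears one hydrogen and is doubly bonded to C8. C8 is also doubly bonded to O4, which makes it the ketene carbon. Read along the chain, O6, C3, C2 and C8 are a four-atom unit: double bond, single bond, double bond. In `C1C[C:7](=[O:10])C1`, cyclobutanone, C7 carries O10 as its carbonyl oxygen and two methylene groups of the four-membered carbon ring. The whole step as drawn: `O=[N+]([O-])c1cccc([C:3]([CH:2]=[C:8]=[O:4])=[O:6])c1.C1C[C:7](=[O:10])C1>>O=[N+]([O-])c1cccc([C:3]2=[CH:2][C:8](=[O:4])[O:10][C:7]3(CCC3)[O:6]2)c1`. The step drawn here, read from left to right, is a [4+2] cycloaddition of an alpha-oxoketene with a carbonyl compound to a 1,3-dioxin-4-one.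

Two bonds form, both between the partners. O6-C7 forms: the ketone oxygen of the oxoketene joins the carbonyl carbon of cyclobutanone. C8-O10 forms: the carbonyl oxygen of cyclobutanone joins the ketene carbon. Within the chain, O6-C3 drops to a single bond, C2-C8 drops to a single bond and C3-C2 rises to a double bond. On the cyclobutanone side, C7-O10 drops to a single bond. New in the product is a six-membered ring of C3, C2, C8, O10, C7 and O6. C7 now bears the two ring oxygens O6 and O10 and stays in the four-membered ring, a spiro centre shared by both rings. C8 bears O4 as a carbonyl oxygen, plus O10.

On geometries from B3LYP-D3(BJ)/def2-SVP throughout: electronic energies in the gas phase, with barriers from the complex of the two partners. A complex of the two molecules lies 8.5 kcal/mol below them at B3LYP-D3(BJ)/def2-SVP, and the saddle point 2.8 kcal/mol below them: counted from the separated molecules the barrier would be negative, so the barriers here count from the complex. The depth of the complex is no sharp number here: in a double-zeta basis close partners borrow each other's basis functions, and that lowers both the complex and the transition state by a few kcal/mol against the separated molecules. This step's barrier reads 5.7 kcal/mol at B3LYP-D3(BJ)/def2-SVP and 7.9 kcal/mol at B3LYP-D3(BJ)/def2-TZVP, a move by +2.2 kcal/mol. Eight of ten of the 248 steps of its class computed alike show a move between +0.8 kcal/mol and +2.4 kcal/mol, with a median of +1.7 kcal/mol: this step lies inside that span. For a next step of this class computed alike: add the class's median to the barrier at B3LYP-D3(BJ)/def2-SVP and allow for 0.9 kcal/mol: in eight of ten or more of these steps the sum lay that near the barrier at B3LYP-D3(BJ)/def2-TZVP. On this step itself 5.7 kcal/mol with the median added gives 7.4 kcal/mol, 0.5 kcal/mol from the 7.9 kcal/mol at B3LYP-D3(BJ)/def2-TZVP: within that allowance; with nothing added the two barriers lie 2.2 kcal/mol apart; this step is one of the 248 steps counted.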